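Begin at the reactant end of the path, where every bond is still as drawn. The starting material is `Cn1cccc1O`, written with labels as `Cn1[cH:2][cH:4][cH:1][c:6]1O`. It is a five-membered ring made of one nitrogen and four carbons. The nitrogen carries a methyl group and is bonded to two ring carbons, C2 and C6. C6 also carries the hydroxyl group. Going round the carbon side of the ring, C2 is bonded to C4, C4 to C1, and C1 to C6.

The product is `CN1[C@@H]2C=C[C@@]21O`, with labels `CN1[C@@H:2]2[CH:4]=[CH:1][C@:6]12O`. Here C2 and C6, the two carbons flanking the nitrogen, are joined directly: C2-C6 forms. That new bond cuts across the old ring and divides it in two. On one side lies a three-membered ring of nitrogen, C2 and C6. On the other side lies a four-membered ring of C2, C4, C1 and C6. In the drawn product the only double bond left sits between C4 and C1, while C2 and C6 have each become carbons with four single bonds. The reacting atoms C2 and C6 at the transition state form a ring of three atoms with the bridging nitrogen.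

The new bond is the thing to follow, and it raises plain questions. How high is the barrier? Where along the path does the transition state lie? How long is C2-C6 at points along the way, and how much bond is there? Does the path run through in one go, or in parts?

Two conventions come in at this point. For the energies, energies are given in electronic energy at B3LYP-D3(BJ)/def2-SVP in the gas phase, unless something else is named, and a barrier is counted from the minimum at the reactant end of the path. For the bonding, by bond order is meant the Wiberg bond order in the IAO basis, by charge the IAO charge.

For the top of the path, the calculation gives a 99.8 kcal/mol barrier in electronic energy above the minimum at the reactant end of the path at B3LYP-D3(BJ)/def2-SVP in the gas phase. A second treatment on the same geometries gives a 96.8 kcal/mol barrier in electronic energy above the minimum at the reactant end of the path at ωB97M-V/def2-TZVP//B3LYP-D3(BJ)/def2-SVP in the gas phase.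

As for where that top sits, the transition state lies at 16% of the stretch of the path in which the bonds change. By the calculation's own yardstick, judged by how far the bond changes have come, the transition state is early.

Now look at the gap between the two carbons next to nitrogen, a short way past the top. In the calculation, 24% into the stretch of the path in which the bonds change, the electronic energy at B3LYP-D3(BJ)/def2-SVP in the gas phase stands at 99.6 kcal/mol above the minimum at the reactant end of the path; C2-C6 is 1.92 Å long (bond order 0.40).

A marker for the new bond itself is also available: C2-C6 is half changed at 36% of the stretch of the path in which the bonds change.

On the question of parts, the path runs in one stage.

What remains is to look at the same pair of carbons again, toward the product end, and to see what the energy is there. In the calculation, 75% into the stretch of the path in which the bonds change, the electronic energy at B3LYP-D3(BJ)/def2-SVP in the gas phase stands at 89.9 kcal/mol above the minimum at the reactant end of the path; C2-C6 is 1.66 Å long (bond order 0.76).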